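The question is how high the barrier of the step `CC(C)(C)C[CH2:8][c:9]1[n:5][o:2][c:1](=O)[o:3]1>>CC(C)(C)C[CH2:8][N:5]=[C:9]=[O:3].O=[C:1]=[O:2]` stands and what its transition state looks like. The forecaster could see the structures and the bonds that change, and it could see no number of the calculation.

The step drawn here, read from left to right, is a loss of carbon dioxide from a dioxazolone to an isocyanate (the Lossen type). The reactant `CC(C)(C)C[CH2:8][c:9]1[n:5][o:2][c:1](=O)[o:3]1` holds a five-membered ring of two carbons, one nitrogen and two oxygens, and an alkyl chain ending in a tert-butyl group hangs on that ring. In the ring, C9 carries the chain through C8 and is joined to N5 and O3. O2 links N5 to C1, and C1 is joined to O3 and carries the exocyclic oxygen. As drawn, C8-C9 breaks, N5-O2 breaks and C1-O3 breaks, while C8-N5 forms. C9-O3 rises to a double bond and O2-C1 rises to a double bond, and the atoms C1, O2 and the exocyclic oxygen leave as carbon dioxide.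

The forecaster reasoned that N5-O2 would be the trigger, because it judged a nitrogen-oxygen single bond in this ring to be the weakest bond present. The forecaster pictured C8 sliding from C9 to N5 through a bridged arrangement. It expected this slide to be coupled to the cleavage of N5-O2. It expected N5-O2 at the saddle point to be stretched beyond a normal single bond without being broken, and it expected C8-N5 to be long and partly formed. The forecaster guessed a length for each of these two bonds. The forecaster argued that forming carbon dioxide and the cumulated isocyanate would give a large driving force, and that breaking the nitrogen-oxygen bond and forcing the alkyl group into a bridged geometry would cost a good deal. It guessed a barrier from that balance. The forecaster judged that one stretched bond beside one partly formed bond would place the transition state at the centre of the path.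

Now the energies. What follows is electronic energy at M06-2X/def2-TZVP on geometries from B3LYP-D3(BJ)/def2-SVP in the gas phase wherever nothing else is named, with each barrier counted from the reactant at its lowest located minimum. Across the whole step the calculation gives a reaction energy in electronic energy between the separate, relaxed molecules of the two sides at M06-2X/def2-TZVP//B3LYP-D3(BJ)/def2-SVP in the gas phase that comes to -36.6 kcal/mol. The climb to the saddle point is the next quantity to settle. With the saddle point and the minima on both sides kept as optimised at B3LYP-D3(BJ)/def2-SVP, the barrier in electronic energy above the reactant at its lowest located minimum in the gas phase comes to 39.1 kcal/mol at B3LYP-D3(BJ)/def2-SVP, 38.6 kcal/mol at B3LYP-D3(BJ)/6-31G(d), 40.6 kcal/mol at ωB97X-D/6-311+G(d,p), 46.2 kcal/mol at ωB97X-D/def2-SVP and 46.0 kcal/mol at M06-2X/def2-TZVP. The blind forecast of 36.0 kcal/mol for the barrier in electronic energy above the reactant at its lowest located minimum at M06-2X/def2-TZVP//B3LYP-D3(BJ)/def2-SVP in the gas phase lies 10.0 kcal/mol under the calculated value.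

Is the barrier sensitive to the medium? Going from the gas phase to the SMD (solvation model based on density) continuum model of acetonitrile at B3LYP-D3(BJ)/def2-SVP, in electronic energy, moves the barrier, counted from the reactant at its lowest located minimum, by 0.9 kcal/mol, which counts as about the same. Likewise, going from the gas phase to the SMD (solvation model based on density) continuum model of toluene at B3LYP-D3(BJ)/def2-SVP, in electronic energy, moves the barrier, counted from the reactant at its lowest located minimum, by 0.5 kcal/mol, which counts as about the same.

The geometry comes next, beginning with the ring bond between nitrogen and oxygen. The path opens with N5-O2 measuring 1.41 Å at the reactant end of the path and arrives at N5-O2 measuring 1.94 Å at the transition state. The forecast of 1.85 Å for N5-O2 is 0.09 Å shorter than the calculated value and counts as a hit. The bond to the migrating carbon closes the path with C8-N5 measuring 1.44 Å at the product end of the path, against C8-N5 measuring 2.20 Å at the transition state. The forecast of 2.05 Å for C8-N5 is 0.15 Å shorter than the calculated value and counts as a hit. For the two other breaking bonds, the optimised reactant has C8-C9 measuring 1.48 Å at the reactant end of the path and C1-O3 measuring 1.38 Å. The saddle point itself has C8-C9 measuring 1.57 Å at the transition state and C1-O3 measuring 2.19 Å.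

This saddle point has a single imaginary frequency of 407i cm-1. What moves in that mode? Of the stretching of the four forming and breaking bonds in the imaginary mode, N5-O2 makes up 46%, and of the stretching of the four forming and breaking bonds in the imaginary mode, C1-O3 makes up 37%. In the same mode, of the stretching of the four forming and breaking bonds in the imaginary mode, C8-N5 makes up 15%, and of the stretching of the four forming and breaking bonds in the imaginary mode, C8-C9 makes up 3%.

Electronic structure gives the remaining view of the saddle point. Bond orders are Wiberg bond orders in the IAO basis and charges are IAO charges, at B3LYP-D3(BJ)/def2-SVP. The computed structure has C8-N5 with a bond order of 0.15 at the transition state and C8-C9 with a bond order of 0.82. Beside these stand N5-O2 with a bond order of 0.34 and C1-O3 with a bond order of 0.17. The two bonds bound for carbon-oxygen double bonds appear as C9-O3 with a bond order of 1.52 and O2-C1 with a bond order of 1.69. The oxygen in the ring that ends on the isocyanate goes from -0.30 e on O3 at the reactant end of the path to -0.48 e on O3 at the transition state. The oxygen that leaves with carbon dioxide goes from -0.22 e on O2 at the reactant end of the path to -0.30 e on O2 at the transition state.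

How far has each bond come? C8-N5 has made 14% of its change in bond order, and C8-C9 has made 20% of its change in bond order. Then, N5-O2 has made 66% of its change in bond order, and C1-O3 has made 83% of its change in bond order. Along the path N5-O2 changes before C8-N5, and along the path C1-O3 changes before C8-C9. The path runs in one stage. On average the four forming and breaking bonds stand at 46% of their change in bond order at the transition state. As for the look of the transition state, the blind forecast that the transition state would be central holds: this is a central transition state.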